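Which bonds have to be made and broken in `FC(F)(F)c1ccc([C:1]#[N+:4][N-:5][C:7](c2ccccc2)=[O:6])cc1>>FC(F)(F)c1ccc(-[c:1]2[o:6][c:7](-c3ccccc3)[n:5][n:4]2)cc1`?

The step drawn here, read from left to right, is a ring closure of an N-acyl nitrile imine to a 1,3,4-oxadiazole.

The drawing has one bond to make, C1-O6, and none to break. The others that change are bonds between atoms already joined. C1-N4, a triple bond in the reactant, drops to a double bond when the product ring is drawn with alternating bonds. N5-C7 rises to a double bond. C7-O6 drops to a single bond.

What does the reactant look like as drawn? It is an open chain of five heavy atoms in the sequence C1, N4, N5, C7, O6. C1 is triply bonded to N4, N4 is singly bonded to N5, N5 is singly bonded to C7, and C7 is doubly bonded to O6. N4 carries a formal positive charge and N5 a formal negative charge.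

What sits at the two ends of that chain? C1 bears a phenyl ring with a trifluoromethyl group in the para position. C7 bears an unsubstituted phenyl ring. O6 has C7 as its sole partner in the reactant.

What does the product look like? The new bond joins the two ends of the chain into a five-membered ring of two carbons, two nitrogens and one oxygen. O6 stands between C1 and C7, and the molecule carries no formal charge.

The geometries are those optimised in the gas phase, and a solvent model enters by single-point energies on them; one level serves throughout, B3LYP-D3(BJ)/def2-SVP, and the energies are electronic; barriers are heights above the reactant at its lowest located minimum.

This step's barrier is 6.3 kcal/mol in the gas phase and 8.0 kcal/mol in a conductor-like polarizable continuum model of acetonitrile: the change of medium shifts the barrier by +1.7 kcal/mol.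

Across the 134 steps counted in this class, the shift of the barrier has +1.5 kcal/mol as its median and +0.6 kcal/mol to +1.9 kcal/mol as the span of eight in ten; this step belongs to those counted and lies within that span.

When a further step of the class is taken up, the barrier in the gas phase plus 1.5 kcal/mol serves as the estimate of the one in the conductor-like model of acetonitrile, the margin being 0.9 kcal/mol (so far does the span reach from its median); the margin takes up the spread of the shift: how near a continuum model comes to a real solvent is another matter; more than half of the median shift is margin here (0.9 kcal/mol of 1.5 kcal/mol): the direction carries to a further step, the size much less so.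

Taking this step as the case, 6.3 kcal/mol plus 1.5 kcal/mol is 7.8 kcal/mol; the barrier computed in the conductor-like model of acetonitrile is 8.0 kcal/mol, so that 0.2 kcal/mol lies between the two, inside the margin; without the 1.5 kcal/mol of the rule the gap is 1.7 kcal/mol.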